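I start from the drawing: `COC(=O)[C:3]1=[C:5](c2ccoc2)[C@H:9]2O[C@@H:2]1[CH:1]=[CH:4]2>>COC(=O)[c:3]1[c:5](-c2ccoc2)[cH:9]o[cH:2]1.[CH:4]#[CH:1]`. Two bonds have to break, C9-C4 and C2-C1. Nothing has to be made between atoms that were apart. I read the rest off the structure. C2 and C9 are the bridgehead carbons, and an oxygen bridges them. C1 and C4 form the unsubstituted bridge, joined by a double bond. C3 carries the ester group and C5 carries the furyl ring. The step drawn here, read from left to right, is a retro-Diels-Alder loss of an alkyne from a 7-oxanorbornadiene to a furan.

I follow the electrons around the ring. C3-C2 rises to a double bond. C9-C5 rises to a double bond. C5-C3 drops to a single bond. C1-C4 rises to a triple bond. C2, C3, C5, C9 and the oxygen stay behind as a five-membered ring, the furan `COC(=O)c1cocc1-c1ccoc1`. C1 and C4 leave as the alkyne `C#C`.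

Three questions are open. How high is the saddle point? What reaction energy lies between the two sides? How far do these numbers differ from level to level?

The saddle point and the minima on both sides were optimised at B3LYP-D3(BJ)/def2-SVP. Every other level is a single point on those structures. I fix the convention now: barriers are counted from the reactant at its lowest located minimum; unless something else is named they are given in electronic energy, in the gas phase, at B3LYP-D3(BJ)/def2-SVP.

I begin at the geometry's own level. Breaking C9-C4 and C2-C1 takes a 39.4 kcal/mol barrier in electronic energy above the reactant at its lowest located minimum at B3LYP-D3(BJ)/def2-SVP in the gas phase. The two sides are separated by a reaction energy in electronic energy between the separate, relaxed molecules of the two sides at B3LYP-D3(BJ)/def2-SVP in the gas phase that comes to 19.8 kcal/mol.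

What does the dispersion term do to the barrier? At B3LYP-D3(BJ)/def2-SVP, in electronic energy, the D3(BJ) dispersion term moves the barrier, counted from the reactant at its lowest located minimum, by 0.3 kcal/mol, which counts as about the same.

I take that term away and keep the basis set. The saddle point now stands at a 39.7 kcal/mol barrier in electronic energy above the reactant at its lowest located minimum at B3LYP/def2-SVP//B3LYP-D3(BJ)/def2-SVP in the gas phase. For the two sides I get a reaction energy in electronic energy between the separate, relaxed molecules of the two sides at B3LYP/def2-SVP//B3LYP-D3(BJ)/def2-SVP in the gas phase that comes to 13.8 kcal/mol.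

Next I change the basis set. The climb comes out as a 41.9 kcal/mol barrier in electronic energy above the reactant at its lowest located minimum at B3LYP/6-31G(d)//B3LYP-D3(BJ)/def2-SVP in the gas phase. Between the two sides lies a reaction energy in electronic energy between the separate, relaxed molecules of the two sides at B3LYP/6-31G(d)//B3LYP-D3(BJ)/def2-SVP in the gas phase that comes to 17.3 kcal/mol. Set against B3LYP-D3(BJ)/def2-SVP, B3LYP/6-31G(d)//B3LYP-D3(BJ)/def2-SVP raises the barrier, counted from the reactant at its lowest located minimum, by 2.5 kcal/mol, both in electronic energy in the gas phase.

I keep that basis set and take the next functional. The step needs a 43.1 kcal/mol barrier in electronic energy above the reactant at its lowest located minimum at M06-2X/6-31G(d)//B3LYP-D3(BJ)/def2-SVP in the gas phase. Its two sides are separated by a reaction energy in electronic energy between the separate, relaxed molecules of the two sides at M06-2X/6-31G(d)//B3LYP-D3(BJ)/def2-SVP in the gas phase that comes to 22.1 kcal/mol. Set against B3LYP-D3(BJ)/def2-SVP, M06-2X/6-31G(d)//B3LYP-D3(BJ)/def2-SVP raises the barrier, counted from the reactant at its lowest located minimum, by 3.7 kcal/mol, both in electronic energy in the gas phase.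

Two levels remain. The saddle point stands at a 45.9 kcal/mol barrier in electronic energy above the reactant at its lowest located minimum at ωB97X-D/def2-SVP//B3LYP-D3(BJ)/def2-SVP in the gas phase. The two sides show a reaction energy in electronic energy between the separate, relaxed molecules of the two sides at ωB97X-D/def2-SVP//B3LYP-D3(BJ)/def2-SVP in the gas phase that comes to 23.5 kcal/mol. Set against B3LYP-D3(BJ)/def2-SVP, ωB97X-D/def2-SVP//B3LYP-D3(BJ)/def2-SVP raises the barrier, counted from the reactant at its lowest located minimum, by 6.5 kcal/mol, both in electronic energy in the gas phase.

One level is left. Here the step needs a 45.0 kcal/mol barrier in electronic energy above the reactant at its lowest located minimum at ωB97X-D/6-311+G(d,p)//B3LYP-D3(BJ)/def2-SVP in the gas phase. Its two sides are separated by a reaction energy in electronic energy between the separate, relaxed molecules of the two sides at ωB97X-D/6-311+G(d,p)//B3LYP-D3(BJ)/def2-SVP in the gas phase that comes to 21.0 kcal/mol. Set against B3LYP-D3(BJ)/def2-SVP, ωB97X-D/6-311+G(d,p)//B3LYP-D3(BJ)/def2-SVP raises the barrier, counted from the reactant at its lowest located minimum, by 5.6 kcal/mol, both in electronic energy in the gas phase.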